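`COC(=O)[C:4]([C:3](C1OCCO1)=[CH2:5])=[N+:6]=[N-:8]`

An ester group sits on C4, the carbon that carries the diazo unit of N6 and N8. Next to it stands C3, which bears a dioxolane ring and a double bond to the methylene end C5. The reactant is an open chain apart from that dioxolane ring, with a formal positive charge on N6 and a formal negative charge on N8. The step as drawn is `COC(=O)[C:4]([C:3](C1OCCO1)=[CH2:5])=[N+:6]=[N-:8]>>COC(=O)[C:4]1=[C:3](C2OCCO2)[CH2:5][N:8]=[N:6]1`.

The step drawn here, read from left to right, is a 1,5-electrocyclisation of a vinyldiazo compound to a 3H-pyrazole.

Which atoms join? The two ends of the chain C5, C3, C4, N6, N8 meet: the terminal nitrogen N8 and the methylene carbon C5. C5-N8 is the bond that forms.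

What becomes of the carbon skeleton? C3-C4, single in the reactant, rises to a double bond. C5-C3 drops to a single bond, and so does C4-N6.

What is new in the product? It is a neutral five-membered ring of C3, C4, C5, N6 and N8, with no formal charges left on the nitrogens. C5 now bears N8 beside its two hydrogens.

Counted from the reactant at its lowest located minimum: electronic energies, gas phase, geometries from B3LYP-D3(BJ)/def2-SVP throughout. Between B3LYP-D3(BJ)/def2-SVP and B3LYP-D3(BJ)/def2-TZVP this step's barrier moves by -0.1 kcal/mol: from 31.7 kcal/mol to 31.6 kcal/mol. That move has a median of +0.1 kcal/mol in its class (65 steps computed alike) and runs from -0.6 kcal/mol to +0.3 kcal/mol in eight of ten: this step lies inside that span. The class's median move is small, +0.1 kcal/mol, so it is the allowance that counts; for a next step computed alike expect the barrier at B3LYP-D3(BJ)/def2-TZVP within 0.7 kcal/mol of its barrier at B3LYP-D3(BJ)/def2-SVP plus the class's median: the sum lay that near in eight of ten or more of the steps counted. Taken as it is, this step's barrier at B3LYP-D3(BJ)/def2-SVP misses the one at B3LYP-D3(BJ)/def2-TZVP by 0.1 kcal/mol; once the median is added the distance is 0.2 kcal/mol (the sum: 31.8 kcal/mol): within the allowance; here the barrier at B3LYP-D3(BJ)/def2-SVP taken as it is lies nearer than the sum. This step is itself among the 65 steps counted.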